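What becomes of these two molecules when they join, and what stands at each reacting atom?

Start from the drawing, where the groups can be read directly: `C[C:1]#[N+:6][CH2-:3].C[N:2](C)/[CH:7]=[CH:9]/C=O>>C[C:1]1=[N:6][CH2:3][C@@H:9](C=O)[C@@H:7]1[N:2](C)C`. As drawn, from left to right, this step is a 1,3-dipolar cycloaddition of a nitrile ylide to an alkene.

In the ylide, three atoms do the reacting or carry its charges: C1, N6 and C3. C1 bears a methyl group and is joined to N6 by a triple bond. N6 carries the formal positive charge, and C3, attached to it, is a methylene end with the formal negative charge. The other molecule is an alkene with its double bond between C7 and C9. C7 bears a dimethylamino group, attached through N2, and C9 bears an aldehyde group.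

Two bonds are new on the product side. C1-C7 forms between the methyl-bearing carbon of the ylide and the carbon with the dimethylamino group. C3-C9 forms between the methylene end and the carbon with the aldehyde group. No bond breaks outright in the drawing. C7-C9 drops to a single bond, and the triple bond between C1 and N6 becomes a double bond. Neither formal charge remains on the product side. The product is one neutral molecule with a five-membered ring of four carbons and one nitrogen. In that molecule, C7 and C9 are drawn as stereocentres, each bearing one hydrogen.

Energies, geometries and harmonic frequencies alike come from B3LYP-D3(BJ)/def2-SVP, gas phase; throughout this class two molecules become one; a reaction energy here is the product side's energy less the reactant side's, taken between the separate, relaxed molecules of the two sides; free energies are for ideal gases at 298.15 K, each species at 1 atm. The electronic reaction energy of this step, -54.5 kcal/mol, becomes -35.9 kcal/mol in free energy: the correction amounts to +18.6 kcal/mol. +15.2 kcal/mol is the entropy term by itself: two freely moving molecules have become one, which trades translation and rotation for vibration; the rest of the correction, +3.4 kcal/mol, is zero-point energy and thermal enthalpy. Leaving the class aside and counting all 22,021 computed steps in which two molecules become one, none larger than 28 non-hydrogen atoms, the median of the corrections is +18.1 kcal/mol and four in five fall between +16.1 kcal/mol and +19.7 kcal/mol; a step of an unknown class can go by this: add 18.1 kcal/mol to its electronic reaction energy, give or take 2.0 kcal/mol. The margin is too narrow for some kinds of joining, though, whose correction is only about 15 kcal/mol. +19.4 kcal/mol is the median correction of 262 counted steps of this one class; four in five of them lie from +18.3 kcal/mol to +20.3 kcal/mol; the step told here stands inside that range. On a further step of the class the estimate of the reaction energy in free energy is its electronic reaction energy plus 19.4 kcal/mol, give or take 1.1 kcal/mol, as far as that range reaches from the median; a margin here is on the correction alone, not on the reaction energy's own accuracy. Here the rule by the count of molecules yields -36.4 kcal/mol and the calculation -35.9 kcal/mol: a gap of 0.5 kcal/mol, inside that rule's margin of 2.0 kcal/mol. With the class's median instead, -54.5 kcal/mol plus 19.4 kcal/mol makes -35.1 kcal/mol, 0.8 kcal/mol away from the computed -35.9 kcal/mol, inside the class's margin of 1.1 kcal/mol; here the coarser rule comes nearer. With the geometries unchanged, a better level, ωB97M-V/def2-TZVP, gives this step an electronic reaction energy of -64.7 kcal/mol.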